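The bonds that have to change are read from the step as drawn: `C[C@:8]12[C@@H](C(F)(F)F)[C@H](C=O)[C@H:3]([N:9]=[N:5]1)[N:2]=[N:1]2>>C[C:8]1=[N:5][N:9]=[CH:3][C@@H](C=O)[C@@H]1C(F)(F)F.[N:2]#[N:1]`. C8-N1 breaks and N2-C3 breaks. C8-N5 rises to a double bond, C3-N9 rises to a double bond, N1-N2 rises to a triple bond, and N9-N5 drops to a single bond. No bond forms between atoms that were unconnected. In the reactant, C8 and C3 are joined by three bridges: N1 and N2, N5 and N9, and two ring carbons. Those two ring carbons carry the trifluoromethyl group and the aldehyde group, and both groups stay in place, as does the methyl group on C8. N1 and N2 leave as `N#N`, and the remaining ring is that of `CC1=NN=C[C@@H](C=O)[C@@H]1C(F)(F)F`.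

The step drawn here, read from left to right, is a retro-Diels-Alder loss of dinitrogen from the bicyclic adduct of an azine and an alkene.

How high is the saddle point of this step? How does that figure change from one kind of energy to the next? From where is it counted, and where does the step end?

The level is ωB97M-V/def2-TZVP//B3LYP-D3(BJ)/def2-SVP in the gas phase and the energies are given in electronic energy, unless something else is named; a barrier is counted from the reactant at its lowest located minimum. For this step the calculation finds a 12.4 kcal/mol barrier in electronic energy above the reactant at its lowest located minimum at ωB97M-V/def2-TZVP//B3LYP-D3(BJ)/def2-SVP in the gas phase.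

Zero-point energy is the vibrational energy that a molecule keeps even in its lowest vibrational level. With that term included, the step has a 10.6 kcal/mol barrier in electronic energy with zero-point energy above the reactant at its lowest located minimum at ωB97M-V/def2-TZVP//B3LYP-D3(BJ)/def2-SVP in the gas phase. Next comes a 10.8 kcal/mol barrier in enthalpy above the reactant at its lowest located minimum at ωB97M-V/def2-TZVP//B3LYP-D3(BJ)/def2-SVP in the gas phase. The following entry is a 10.4 kcal/mol barrier in free energy (harmonic, 1 atm) above the reactant at its lowest located minimum at ωB97M-V/def2-TZVP//B3LYP-D3(BJ)/def2-SVP in the gas phase. The treatment of the low modes enters with a 10.4 kcal/mol barrier in free energy (low modes after Grimme, 1 atm) above the reactant at its lowest located minimum at ωB97M-V/def2-TZVP//B3LYP-D3(BJ)/def2-SVP in the gas phase. The standard state enters with a 10.4 kcal/mol barrier in free energy (harmonic, 1 M) above the reactant at its lowest located minimum at ωB97M-V/def2-TZVP//B3LYP-D3(BJ)/def2-SVP in the gas phase. With both changes applied at once, the step has a 10.4 kcal/mol barrier in free energy (low modes after Grimme, 1 M) above the reactant at its lowest located minimum at ωB97M-V/def2-TZVP//B3LYP-D3(BJ)/def2-SVP in the gas phase.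

What about the starting point of the count? This step has a single reactant. The path itself carries a 12.4 kcal/mol barrier in electronic energy above the minimum at the reactant end of the path at ωB97M-V/def2-TZVP//B3LYP-D3(BJ)/def2-SVP in the gas phase.

The two products stand at the end of the step, with a reaction energy in electronic energy between the minima at the two ends of the path at ωB97M-V/def2-TZVP//B3LYP-D3(BJ)/def2-SVP in the gas phase that comes to -36.7 kcal/mol. Beside it stands a reaction energy in electronic energy between the minima at the two ends of the path at B3LYP-D3(BJ)/def2-SVP in the gas phase that comes to -35.1 kcal/mol.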